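Let us read the board, with the reaction written out in full: `C([C@@H]1[C@H]([C@@H](O)[C@@H](O1)n1cnc2c1ncnc2N)O)[N:1]1CCC[C@H]1CCN.[Br:3][CH2:5]C=C>>C=C[CH2:5][N@@+:1]1(C[C@H]2O[C@@H](n3cnc4c(N)ncnc43)[C@H](O)[C@@H]2O)CCC[C@H]1CCN.[Br-:3]`. Take N1. It is the ring nitrogen of a five-membered ring, it bears no hydrogen, and its three carbon neighbours are a ring methylene, the ring carbon carrying a two-carbon arm with a primary amine, and a methylene out to the sugar ring with its adenine. Take C5. It is a methylene that holds Br3 on one side and a vinyl group on the other. Setting the two sides of the arrow against each other, we see that N1-C5 forms and C5-Br3 breaks. In the product N1 carries a formal positive charge and bromine stands alone as bromide.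

The step is a halide displacement at carbon by a tertiary amine.

What would we expect from these structures alone? The forecaster reasoned that two neutral partners become an ion pair, and that this should cost energy. The forecaster expected the vinyl group next to C5 to lower the barrier. It reasoned that the groups around N1 would raise the barrier. Contacts from the primary amine and the sugar hydroxyl groups to the departing bromide should lower it again. For the saddle point, the forecaster expected C5-Br3 to be stretched beyond its normal length. It thought the groups around N1 would keep N1-C5 fairly long.

Now we turn to the numbers, picture by picture. For the bond to bromine, the computation shows C5-Br3 at 1.97 Å at the start of the path. At the transition state we draw in lengths of 2.04 Å for N1-C5 and 2.54 Å for C5-Br3 at the saddle, with N1-C5-Br3 at 160° at the transition state. On the forming bond, the blind forecast of 2.13 Å for N1-C5 at the saddle point ended up 0.09 Å too long. The guess of 2.50 Å for C5-Br3 proved 0.04 Å too short. Beside these we write N1-C5 at 1.52 Å at the end of the path.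

How far has each bond changed? GFN2-xTB yielded the Wiberg bond orders and the charges. The computed saddle point carries N1-C5 with a bond order of 0.32 at the transition state and C5-Br3 with a bond order of 0.47. Which partner gives electrons? The substrate has given up charge at the saddle point, and the allyl bromide has taken up charge at the transition state.

How high is the climb?

The origin of the geometries and energies is the neural network potential OrbMol v2. Barriers start from the complex of both partners, in gas-phase electronic energy, save where noted. For this step the computation shows a barrier of 28.2 kcal/mol. The blind guess of 18.0 kcal/mol for the barrier lay 10.2 kcal/mol too low. The barrier belongs to one starting conformer. The potential approximates ωB97M-V in def2-TZVPD.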